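Two bonds have to form and two have to break in `C[C@H:4](c1ncco1)[OH:9].FC[CH:6]=[O:3]>>C[C:4](c1ncco1)=[O:9].FC[CH2:6][OH:3]`: H4-C6 forms, H9-O3 forms, H4-C4 breaks, O9-H9 breaks.

On the left stands the alcohol `C[C@@H:4]([OH:9])c1ncco1`. C4 carries a methyl group, H4, O9 and a ring carbon, and O9 carries H9. The ring of `C[C@@H:4]([OH:9])c1ncco1` has five members, with one nitrogen and one oxygen among them. The ring carbon on C4 lies between the ring nitrogen and the ring oxygen. Its partner `[O:3]=[CH:6]CF` has a carbonyl group, C6 double-bonded to O3, and C6 carries one hydrogen and a methylene group bearing fluorine.

H4 leaves C4 for C6, and H9 leaves O9 for O3. Both hydrogens start on the alcohol and both finish on the fluorinated partner. C4-O9 rises to a double bond, and C6-O3 drops to a single bond. C4 goes from four neighbours to three, C6 from three to four. The right-hand side holds `C[C:4](=[O:9])c1ncco1`, with a carbonyl group at C4, and `[OH:3][CH2:6]CF`, with O3 carrying the former H9 and C6 carrying the former H4.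

The step drawn here, read from left to right, is an uncatalysed transfer of two hydrogens from an alcohol to a carbonyl group.

Two conventions hold along the path. Energies are given in electronic energy at B3LYP-D3(BJ)/def2-SVP in the gas phase and a barrier is counted from the complex of the two partners, unless something else is named. The bond orders are of Wiberg's kind, in the IAO basis.

Watch H4 and H9, and with them H4-C6 and H9-O3: at 27% of the stretch of the path in which the bonds change, the electronic energy at B3LYP-D3(BJ)/def2-SVP in the gas phase is 17.6 kcal/mol above the complex of the two partners, with H4-C6 at 1.62 Å (bond order 0.14), H9-O3 at 1.54 Å (0.14), H4-C4 at 1.13 Å (0.76), O9-H9 at 0.99 Å (0.73).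

Where on the transfer of H4 and H9 does the transition state lie? The transition state lies at 48% of the stretch of the path in which the bonds change.

What do H4-C4 and O9-H9 look like at that point? At 48% of the stretch of the path in which the bonds change, the electronic energy at B3LYP-D3(BJ)/def2-SVP in the gas phase is 26.0 kcal/mol above the complex of the two partners, with H4-C6 at 1.32 Å (bond order 0.48), H9-O3 at 1.27 Å (0.36), H4-C4 at 1.38 Å (0.42), O9-H9 at 1.13 Å (0.51).

How high is the barrier to moving H4 and H9? The calculation gives a 26.0 kcal/mol barrier at B3LYP-D3(BJ)/def2-SVP in the gas phase, in electronic energy, above the complex of the two partners. Beside it stands a 32.6 kcal/mol barrier at ωB97M-V/def2-TZVP//B3LYP-D3(BJ)/def2-SVP in the gas phase, in electronic energy, above the complex of the two partners.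

How far have the changes at H4, H9, C4 and C6 come at the transition state? Judged by how far the bond changes have come at the transition state, 45% on average (under 40% early, over 60% late), the transition state is central; the per cent of the stretch says where it lies on the way, which is another measure. Along the path the bonds change in one stage.

Then H4-C4 and O9-H9 are the bonds to look at: at 74% of the stretch of the path in which the bonds change, the electronic energy at B3LYP-D3(BJ)/def2-SVP in the gas phase is 8.6 kcal/mol above the complex of the two partners, with H4-C6 at 1.11 Å (bond order 0.85), H9-O3 at 0.99 Å (0.72), H4-C4 at 1.77 Å (0.08), O9-H9 at 1.50 Å (0.15). The point at 74% of that stretch is not the path's end: its energy stands 15.3 kcal/mol above the minimum at the product end of the path. Next comes a reaction energy of -6.7 kcal/mol at B3LYP-D3(BJ)/def2-SVP in the gas phase, in electronic energy, between the minima at the two ends of the path.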